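Acetyl on oxygen at one end of a short unsaturated chain, an imine nitrogen at the other: that is the reactant of `C[C:6](=O)[O:7]/[CH:4]=[CH:9]\[CH:8]=[N:5]\c1cccc(Cl)c1>>C[C:6](=O)[N:5](c1cccc(Cl)c1)/[CH:8]=[CH:9]\[CH:4]=[O:7]`. On the left, O7 carries the acetyl group through its carbonyl carbon C6 and is bonded to C4. The chain runs through C9 to C8, and C8 is double-bonded to N5, which bears a chlorinated aryl ring. On the right, C6 stands on N5, which keeps its ring, and O7 is the oxygen of an aldehyde at C4. The bond N5-C6 forms and O7-C6 breaks. C4-O7 rises to a double bond, C8-C9 rises to a double bond, N5-C8 drops to a single bond and C9-C4 drops to a single bond.

The step drawn here, read from left to right, is a 1,5-shift of an acyl group from oxygen to nitrogen.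

The forecaster pictured a cyclic transition state in which the nitrogen lone pair adds to the ester carbonyl. It thought such a cycle geometrically comfortable. It expected the aryl ring and the enol ester oxygen to weaken the nitrogen as a nucleophile. The forecaster reasoned that nothing around the molecule would stabilise the partial charge on the two oxygens, and that this would push the barrier up. For the overall energy, the forecaster reasoned that an amide bond would be stronger than an enol ester bond. It expected a carbonyl group to be worth more than an enol double bond. The lost conjugation of the imine with the aryl ring should count against the step, but the forecaster still expected a net release of energy.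

A convention comes first: unless something else is named, an energy here is an electronic energy at ωB97M-V/def2-TZVP on geometries from B3LYP-D3(BJ)/def2-SVP in the gas phase, and a barrier is counted from the reactant at its lowest located minimum. The saddle point of this step stands at a barrier of 16.2 kcal/mol in electronic energy above the reactant at its lowest located minimum at ωB97M-V/def2-TZVP//B3LYP-D3(BJ)/def2-SVP in the gas phase. The blind forecast of 27.0 kcal/mol for the barrier in electronic energy above the reactant at its lowest located minimum at ωB97M-V/def2-TZVP//B3LYP-D3(BJ)/def2-SVP in the gas phase came out 10.8 kcal/mol too high.

The same saddle point can be quoted in other kinds of energy. With zero-point energy included, the calculation has a barrier of 16.0 kcal/mol in electronic energy with zero-point energy above the reactant at its lowest located minimum at ωB97M-V/def2-TZVP//B3LYP-D3(BJ)/def2-SVP in the gas phase. Enthalpy brings a barrier of 15.3 kcal/mol in enthalpy above the reactant at its lowest located minimum at ωB97M-V/def2-TZVP//B3LYP-D3(BJ)/def2-SVP in the gas phase. The harmonic treatment of free energy yields a barrier of 18.4 kcal/mol in free energy (harmonic, 1 atm) above the reactant at its lowest located minimum at ωB97M-V/def2-TZVP//B3LYP-D3(BJ)/def2-SVP in the gas phase. Treating the low modes after Grimme yields a barrier of 17.5 kcal/mol in free energy (low modes after Grimme, 1 atm) above the reactant at its lowest located minimum at ωB97M-V/def2-TZVP//B3LYP-D3(BJ)/def2-SVP in the gas phase.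

A standard state names the reference to which a free energy refers: a fixed pressure for a gas, a fixed molar concentration for dissolved species. On the molar reference, the harmonic treatment stands at a barrier of 18.4 kcal/mol in free energy (harmonic, 1 M) above the reactant at its lowest located minimum at ωB97M-V/def2-TZVP//B3LYP-D3(BJ)/def2-SVP in the gas phase. The Grimme treatment stands at a barrier of 17.5 kcal/mol in free energy (low modes after Grimme, 1 M) above the reactant at its lowest located minimum at ωB97M-V/def2-TZVP//B3LYP-D3(BJ)/def2-SVP in the gas phase.

The step leads on to the product. The geometry level has a reaction energy in electronic energy between the minima at the two ends of the path at B3LYP-D3(BJ)/def2-SVP in the gas phase that comes to -4.3 kcal/mol. The path ends with a reaction energy in electronic energy between the minima at the two ends of the path at ωB97M-V/def2-TZVP//B3LYP-D3(BJ)/def2-SVP in the gas phase that comes to -3.2 kcal/mol. The two sides have a reaction energy in electronic energy between the separate, relaxed molecules of the two sides at ωB97M-V/def2-TZVP//B3LYP-D3(BJ)/def2-SVP in the gas phase that comes to -0.6 kcal/mol. The blind forecast of -11.0 kcal/mol for the reaction energy in electronic energy between the separate, relaxed molecules of the two sides at ωB97M-V/def2-TZVP//B3LYP-D3(BJ)/def2-SVP in the gas phase came out 10.4 kcal/mol too low.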